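The alkene `[CH2:7]=[C:9](C)SC` has two different ends. Its inner carbon C9 bears a methyl group and a methylthio group, and its outer carbon C7 is a bare methylene. The diazo compound `[CH2:8]=[N+:1]=[N-:6]` also has two different ends. Its carbon C8 bears two hydrogens and is bonded to the central nitrogen N1, and N1 is bonded to the terminal nitrogen N6, which bears no substituent. Each end of the one molecule can meet either end of the other, and both ways of pairing them close a five-membered ring.

The two paths take their names from what C9, the substituted carbon, ends up bonded to. On the substituted carbon at carbon path, C8-C9 and N6-C7 form, giving `CS[C:9]1(C)[CH2:8][N:1]=[N:6][CH2:7]1`. On the substituted carbon at nitrogen path, C8-C7 and N6-C9 form, giving `CS[C@:9]1(C)[CH2:7][CH2:8][N:1]=[N:6]1`. On both paths the double bond between C7 and C9 drops to a single bond, and C8-N1 drops to a single bond as well.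

The forecaster reasoned that the diazo carbon C8 would lead in bond formation, with N6 catching up. It reasoned that the alkene carbon taking that leading bond would bear the burden of the approaching dipole. The alkene carbon left behind should carry a developing electron deficiency or radical character. A bond from C8 to the bare methylene C7 should leave that character on C9. The forecaster expected the sulfur and the methyl group to stabilize it there. The slim N6 should then close onto C9 at small penalty. A bond from C8 to C9 would instead meet both substituents and attack the carbon that the forecaster mistakenly thought sulfur would make the less electrophilic (as a π donor, sulfur in fact makes C7 the nucleophilic end). It would also leave the deficiency on an unstabilized methylene. The forecaster expected that the substituted carbon at nitrogen path would have the lower barrier. It guessed a value for the gap as well.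

The level is ωB97M-V/def2-TZVP//B3LYP-D3(BJ)/def2-SVP in the gas phase and the energies are given in electronic energy, unless something else is named; a barrier is counted from the separated molecules. The blind forecast that the substituted carbon at nitrogen path would have the lower barrier holds: the barrier in electronic energy above the separated molecules at ωB97M-V/def2-TZVP//B3LYP-D3(BJ)/def2-SVP in the gas phase on the substituted carbon at carbon path, 18.0 kcal/mol, is higher than that on the substituted carbon at nitrogen path, 16.6 kcal/mol. As to the size of the gap, the blind forecast of 3.0 kcal/mol for the gap by which the substituted carbon at nitrogen path would lie below the other, both barriers taken in electronic energy above the separated molecules at ωB97M-V/def2-TZVP//B3LYP-D3(BJ)/def2-SVP in the gas phase, came out 1.6 kcal/mol too large, which counts as a hit.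

The substituted carbon at nitrogen path is favoured over the substituted carbon at carbon path, of the paths computed. In the computed energies, the barrier in electronic energy above the separated molecules at ωB97M-V/def2-TZVP//B3LYP-D3(BJ)/def2-SVP in the gas phase of the substituted carbon at nitrogen path lies 1.4 kcal/mol below that of the substituted carbon at carbon path.

What do the two saddle points look like? At each of them the reacting atoms form a ring of five atoms. For the progress of the bonds, bond orders are Wiberg bond orders in the IAO basis, at B3LYP-D3(BJ)/def2-SVP. The calculation has the following for the first transition state: C8-C9 has made 36% of its change in bond order at the transition state of the substituted carbon at carbon path, and N6-C7 has made 33% of its change in bond order. C8-C9 and N6-C7 are about equally far along at the transition state of the substituted carbon at carbon path, and the two forming bonds have made 35% of their change in bond order on average at the transition state of the substituted carbon at carbon path. The same structure has a synchronicity of 0.95 at the transition state of the substituted carbon at carbon path.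

Turning to the second transition state, C8-C7 has made 37% of its change in bond order at the transition state of the substituted carbon at nitrogen path, while N6-C9 has made 26% of its change in bond order. The two forming bonds have made 32% of their change in bond order on average. The same structure has a synchronicity of 0.83 at the transition state of the substituted carbon at nitrogen path.

Set side by side, the two saddle points can be asked three questions. On the average progress of the forming bonds, the mean share of their change in bond order that the two forming bonds have made at the transition state of the substituted carbon at carbon path, 35%, and that at the transition state of the substituted carbon at nitrogen path, 32%, are about the same. On synchronicity, the synchronicity at the transition state of the substituted carbon at carbon path, 0.95, is larger than that at the transition state of the substituted carbon at nitrogen path, 0.83. On position along the path, the transition state is early in both paths.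

The two products can be set side by side as well: the reaction energy in electronic energy between the separate, relaxed molecules of the two sides at ωB97M-V/def2-TZVP//B3LYP-D3(BJ)/def2-SVP in the gas phase on the substituted carbon at carbon path, -36.4 kcal/mol, is higher than that on the substituted carbon at nitrogen path, -40.0 kcal/mol.

A final comparison takes up the barriers once more, from the method used for the geometries: the barrier in electronic energy above the separated molecules at B3LYP-D3(BJ)/def2-SVP in the gas phase on the substituted carbon at nitrogen path, 12.3 kcal/mol, is lower than that on the substituted carbon at carbon path, 14.4 kcal/mol.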